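Three groups sit next to the metal in this step: `[Rh+2:2]<-1<-2<-3<-4(<-[c-]5(C)[c]4([c]3(C)[c]1([c]52C)C)C)([O:1]C(=[O:5])C)<-[n:4]1c(ccnc1[NH:7]c1ccc(cc1)C)-c1[cH:3]cnc2c1cccc2>>[Rh+2:2]<-1<-2<-3<-4<-5(<-[O:1]=C([OH:5])C)([c:3]6c(-c7ccnc([NH:7]c8ccc(cc8)C)[n:4]57)c5c(nc6)cccc5)<-[c-]5(C)[c]4(C)[c]3(C)[c]2(C)[c]51C`. At the start Rh2 holds pentamethylcyclopentadienyl and acetate, and the third neighbour is N4, a nitrogen of a pyrimidine ring. A neural network potential named OrbMol v2 yielded the structures and energies. The pyrimidine carries an amino group on the carbon between its two nitrogens, and that amino nitrogen holds H7 and a para-methylphenyl ring. The other carbon beside N4 bears a quinoline, a benzene ring fused to a pyridine ring. C3 lies in the pyridine ring, directly beside the carbon joined to the pyrimidine, and it holds H3. Of the acetate, O1 sits on Rh2 and O5 stands free. As drawn, Rh2-C3 and H3-O5 form, and C3-H3 breaks. The step is a carbon-hydrogen cleavage at rhodium in which a bound carboxylate takes the hydrogen. The new bond closes a five-membered ring made of Rh2, N4, two further carbons and C3. At the finish the former H3 sits on O5, and the acetate has become acetic acid, held on Rh2 through O1.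

The drawing leaves several questions open. Does C3 already lie against the metal before the step begins? How far has H3 travelled at the top? Does H7 stay beside O1 throughout? What happens to the other contacts at the metal, and what angles does the top adopt?

At the start C3 touches Rh2, though no bond is drawn. At the top Rh2-C3 measures 2.20 Å; it is 2.55 Å at the outset and 2.03 Å at the finish. C3-H3 is 1.09 Å at the outset and 1.36 Å at the top, and H3-O5 goes from 1.28 Å at the top to 0.98 Å at the finish. H7···O1 measures 2.1 Å at the top, against 2.1 Å at the outset and 2.4 Å at the finish. Rh2-O1 reads 2.12 Å at the top, against 2.07 Å at the outset and 2.18 Å at the finish. Rh2-N4 goes from 2.12 Å at the outset to 2.11 Å at the top and to 2.09 Å at the finish. At the top the angle C3-H3-O5 comes to 169°. At the top the angle O1-Rh2-C3 comes to 100°. The angle N4-Rh2-C3 moves from 76° at the top to 77° at the finish.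

OrbMol v2 was fitted to ωB97M-V/def2-TZVPD; a small network taught at this level on like steps corrected the electronic energies. The system holds a single positive charge overall, with no counterion. Gas-phase electronic energy is meant, measured from the first minimum. The computation shows a barrier that comes to 9.3 kcal/mol and 11.0 kcal/mol for the reverse step. A single starting conformer stands behind the barrier. The barrier is counted from the form with a free carboxylate arm, not from the chelate. The end lies 1.7 kcal/mol below the start, and zero-point energy is left out of the electronic energies.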